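Two bonds have to be made in `COC(=O)Oc1cccc([C:6]#[N+:5][S-:1])c1.Br[C:9]#[CH:4]>>COC(=O)Oc1cccc(-[c:6]2[n:5][s:1][cH:4][c:9]2Br)c1`: C6-C9 and S1-C4. No bond is drawn as breaking outright. In `COC(=O)Oc1cccc([C:6]#[N+:5][S-:1])c1`, C6 is triple-bonded to N5, N5 carries a formal positive charge, and S1 at the end of the chain carries a formal negative charge. C6 also bears a benzene ring, and that ring bears a methyl carbonate group. In `[CH:4]#[C:9]Br`, C9 and C4 are joined by a triple bond; C9 bears the bromine and C4 the hydrogen.

As drawn, from left to right, this step is a 1,3-dipolar cycloaddition of a nitrile sulfide to an alkyne.

The drawing pairs the ends of the two chains in one way. C6, which bears the benzene ring, is joined to C9, which bears the bromine, and S1 is joined to C4, which bears the hydrogen. The molecule on the right holds a ring of five atoms, with one sulfur, one nitrogen and three carbons. C6-N5 and C9-C4 are triple bonds on the left and ring bonds on the right. Those are the structures; what lies between them is for the calculation to tell.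

Now the path itself, from the reactant end. Two conventions apply to it. Charges are IAO charges and bond orders are Wiberg bond orders in the IAO basis. Unless something else is named, an energy here is an electronic energy at B3LYP-D3(BJ)/def2-SVP in the gas phase, and a barrier is counted from the complex of the two partners.

Where does the transition state lie? The transition state lies at 23% of the stretch of the path in which the bonds change, and judged by how far the bond changes have come, the transition state is early. On this route, the path has a single stage.

The atoms to watch at the transition state are the four that take up new partners: C6 and C9, S1 and C4. What do C6-C9 and S1-C4 look like at that point? 23% into the stretch of the path in which the bonds change, the electronic energy at B3LYP-D3(BJ)/def2-SVP in the gas phase stands at 16.4 kcal/mol above the complex of the two partners; C6-C9 is 2.40 Å long (bond order 0.20), S1-C4 is 2.67 Å long (0.25).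

How high is the climb to the transition state? The calculation gives a barrier of 16.4 kcal/mol in electronic energy above the complex of the two partners at B3LYP-D3(BJ)/def2-SVP in the gas phase. Beside it stands a barrier of 18.2 kcal/mol in electronic energy above the complex of the two partners at ωB97M-V/def2-TZVP//B3LYP-D3(BJ)/def2-SVP in the gas phase.

Beyond the transition state the atoms to watch are still the same four: C6 and C9, S1 and C4. How do C6-C9 and S1-C4 stand towards the close of the stretch? 97% into the stretch of the path in which the bonds change, the electronic energy at B3LYP-D3(BJ)/def2-SVP in the gas phase stands at 59.7 kcal/mol below the complex of the two partners; C6-C9 is 1.48 Å long (bond order 1.16), S1-C4 is 1.90 Å long (1.10). At 97% of that stretch the path is not yet at its end: the energy there lies 14.9 kcal/mol above the minimum at the product end of the path. Over the whole step the calculation finds a reaction energy in electronic energy between the minima at the two ends of the path at B3LYP-D3(BJ)/def2-SVP in the gas phase that comes to -74.6 kcal/mol. This step's reaction energy is better taken from ωB97M-V/def2-TZVP, which on the same geometries gives -83.5 kcal/mol.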